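Which orientation of the cycloaddition of methyl azide to the alkyne that carries a dimethoxymethyl group has the lower barrier, and by how much?

Methyl azide is `C[N:5]=[N+:6]=[N-:9]`: the methyl group sits on N5, N6 is the central nitrogen, and N9 is the terminal nitrogen, which carries no substituent. The alkyne is `COC(OC)[C:7]#[CH:4]`: C7 carries the dimethoxymethyl group, with its two methoxy arms on one carbon, and C4 carries a hydrogen. So the two ends of the azide can meet the two ends of the triple bond in two ways.

One way joins N5 to C7 and N9 to C4: `C[N:5]=[N+:6]=[N-:9].COC(OC)[C:7]#[CH:4]>>COC(OC)[c:7]1[n:5](C)[n:6][n:9][cH:4]1`. This is the path with the substituted carbon at the substituted nitrogen, and its product is `COC(OC)[c:7]1[cH:4][n:9][n:6][n:5]1C`. Here N5-C7 and N9-C4 are the two new bonds, and a ring of five atoms closes. The methyl group on N5 and the dimethoxymethyl group on C7 end up on neighbouring ring atoms.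

The other way joins N5 to C4 and N9 to C7: `C[N:5]=[N+:6]=[N-:9].COC(OC)[C:7]#[CH:4]>>COC(OC)[c:7]1[n:9][n:6][n:5](C)[cH:4]1`. This is the path with the substituted carbon at the terminal nitrogen, and its product is `COC(OC)[c:7]1[cH:4][n:5](C)[n:6][n:9]1`. Here N5-C4 and N9-C7 are the new bonds, again in a ring of five atoms. The methyl group on N5 now has C4 and its hydrogen beside it, and the dimethoxymethyl group on C7 has the bare N9 beside it. The two paths share their starting molecules; they differ in which carbon meets which nitrogen. At the transition state of each path, the reacting atoms form a ring of five atoms.

From the structures alone, two arguments would pull against each other. The forecaster mistook N9 for the nucleophilic end, which in an azide is the substituted nitrogen, here N5, and so reasoned that N9 would suit the electron-poor C4, and that N5 would suit C7. That pairing would favour the path with the substituted carbon at the substituted nitrogen. The forecaster argued that the methyl group and the branched acetal would have to come close in that same transition state. On the other path the two substituents should sit apart on the ring. The forecaster judged that the acetal would be a weak acceptor and that the electronic preference would be small. The forecaster expected that the path with the substituted carbon at the terminal nitrogen would have the lower barrier and that the gap would be narrow.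

What follows is electronic energy at ωB97M-V/def2-TZVP on geometries from B3LYP-D3(BJ)/def2-SVP in the gas phase, with each barrier counted from the separated molecules, wherever nothing else is named. On the matter of the barriers, the blind forecast that the substituted carbon at terminal nitrogen path would have the lower barrier does not hold: the barrier in electronic energy above the separated molecules at ωB97M-V/def2-TZVP//B3LYP-D3(BJ)/def2-SVP in the gas phase on the substituted carbon at substituted nitrogen path, 16.8 kcal/mol, is lower than that on the substituted carbon at terminal nitrogen path, 18.6 kcal/mol. The blind forecast of 1.5 kcal/mol for the gap by which the substituted carbon at terminal nitrogen path would lie below the other, both barriers taken in electronic energy above the separated molecules at ωB97M-V/def2-TZVP//B3LYP-D3(BJ)/def2-SVP in the gas phase, came out 3.3 kcal/mol too large.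

The substituted carbon at substituted nitrogen path is favoured over the substituted carbon at terminal nitrogen path, of the paths computed. In the calculation, the barrier in electronic energy above the separated molecules at ωB97M-V/def2-TZVP//B3LYP-D3(BJ)/def2-SVP in the gas phase of the substituted carbon at substituted nitrogen path lies 1.8 kcal/mol below that of the substituted carbon at terminal nitrogen path.

How far have the forming bonds come at the two transition states? For this question, by bond order is meant the Wiberg bond order in the IAO basis, at B3LYP-D3(BJ)/def2-SVP. N5-C7 has made 21% of its change in bond order at the transition state of the substituted carbon at substituted nitrogen path, and N9-C4 has made 23% of its change in bond order. N9-C4 and N5-C7 are about equally far along at the transition state of the substituted carbon at substituted nitrogen path. On the rival path, N5-C4 has made 22% of its change in bond order at the transition state of the substituted carbon at terminal nitrogen path, and N9-C7 has made 21% of its change in bond order. N5-C4 and N9-C7 are about equally far along at the transition state of the substituted carbon at terminal nitrogen path.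

As for the position of the saddle points, the transition state is early in both paths. The two paths are about the same in the mean share of their change in bond order that the two forming bonds have made and the synchronicity, all at the transition state. Of the two ring products, the reaction energy in electronic energy between the separate, relaxed molecules of the two sides at ωB97M-V/def2-TZVP//B3LYP-D3(BJ)/def2-SVP in the gas phase on the substituted carbon at terminal nitrogen path, -78.8 kcal/mol, and that on the substituted carbon at substituted nitrogen path, -79.0 kcal/mol, are about the same. Finally, the barrier in electronic energy above the separated molecules at B3LYP-D3(BJ)/def2-SVP in the gas phase on the substituted carbon at substituted nitrogen path, 10.3 kcal/mol, is lower than that on the substituted carbon at terminal nitrogen path, 13.2 kcal/mol.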